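Student: If I only have the two drawings, how high should I guess the barrier for this acetyl shift, and what does the transition state look like?

Tutor: Let me walk you through how a forecaster who saw only the structures went about it, and then through the calculation. The reactant is `C[C:1](=O)[C:2](=O)[C:7]#[CH:9]` and the product is `C[C:1](=O)[CH:9]=[C:7]=[C:2]=O`. On the drawings, C1 is the carbonyl carbon of the acetyl group. It starts on the ketone carbon C2 and ends on the terminal alkyne carbon C9, with C7 lying between these two.

The forecaster pictured the acetyl group swinging across as a whole, with C1 bridging its old and its new partner in a four-membered arrangement. The forecaster reasoned that such a four-centre migration would be costly, because the migrating carbon would be bound only partially at both ends while the alkyne electrons and the electrons of the breaking bond would have to reorganise at once. It thought that the acyl nature of the migrating group might ease this somewhat, since its carbonyl group could take up density from the breaking bond. The forecaster concluded that the barrier should nevertheless be that of a demanding thermal rearrangement. For the geometry, the forecaster expected C1 to sit almost symmetrically between C2 and C9, with both partial bonds stretched. It guessed that the forming bond would be slightly the shorter of the two, because the alkyne terminus was thought to be a small and accessible carbon. From these near-symmetric partial bonds the forecaster inferred that the transition state would lie in the middle of the path.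

Now the calculation, geometry to begin with. In the reactant the bond that has to go is an ordinary single bond, with C2-C1 measuring 1.55 Å at the reactant end of the path. At the saddle point the reacting atoms form a ring of four atoms, and the optimised structure has C2-C1 measuring 1.94 Å at the transition state. On that distance, the forecast of 2.02 Å for C2-C1 is 0.08 Å longer than the calculated value and counts as a hit. The new contact across the ring appears as C1-C9 measuring 2.01 Å, on its way to C1-C9 measuring 1.50 Å at the product end of the path. The blind forecast of 1.95 Å for C1-C9 at the transition state is 0.06 Å shorter than the calculated value and counts as a hit. The guess that the forming bond would be the shorter of the two does not hold, however: it is slightly the longer.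

Lengths say where the atoms are; bond orders say how far the bonding has changed. A word on definitions is needed here: the charges are IAO charges and the bond orders are of Wiberg's kind, in the IAO basis, at B3LYP-D3(BJ)/def2-SVP. The two partial bonds to C1 show a bond order of 0.40 for C1-C9 at the transition state and a bond order of 0.39 for C2-C1. The chain that C1 passes over has a bond order of 1.28 for C2-C7 and a bond order of 2.06 for C7-C9. Expressed as progress, on average the two forming and breaking bonds stand at 49% of their change in bond order. As to the course of the rearrangement, along the path the bonds change in one stage. Regarding the place of the saddle point on the path, the blind forecast that the transition state would be central holds: the saddle point is central.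

That leaves your question about the height. For the convention, energies are given in electronic energy at ωB97M-V/def2-TZVP//B3LYP-D3(BJ)/def2-SVP in the gas phase, unless something else is named, and a barrier is counted from the minimum at the reactant end of the path. The two ends of the path are separated by a reaction energy of -3.5 kcal/mol in electronic energy between the minima at the two ends of the path at ωB97M-V/def2-TZVP//B3LYP-D3(BJ)/def2-SVP in the gas phase. Between them the calculation finds a barrier of 64.0 kcal/mol in electronic energy above the minimum at the reactant end of the path at ωB97M-V/def2-TZVP//B3LYP-D3(BJ)/def2-SVP in the gas phase. For this quantity, the blind forecast of 52.0 kcal/mol for the barrier in electronic energy above the minimum at the reactant end of the path at ωB97M-V/def2-TZVP//B3LYP-D3(BJ)/def2-SVP in the gas phase lies 12.0 kcal/mol under the calculated value.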